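`C[c:8]1[n:10][cH:1][cH:5][n:6][n:4]1.CC(C)C[CH:11]=[CH2:2]`

Let us start with what is on the board. One partner is a six-membered ring holding three nitrogens. A methyl group sits on C8, between N4 and N10, and C5 carries a hydrogen and stands next to N6. The other partner is an alkene with a methylene end, C2, while C11 carries a branched alkyl chain. We write the whole step out: `C[c:8]1[n:10][cH:1][cH:5][n:6][n:4]1.CC(C)C[CH:11]=[CH2:2]>>CC(C)C[C@@H:11]1[C@H:5]2[CH:1]=[N:10][C@:8](C)([N:4]=[N:6]2)[CH2:2]1`.

As drawn, from left to right, this step is a Diels-Alder reaction of an azine with an alkene.

Reading the drawing, C8-C2 and C5-C11 form, and C2-C11 drops to a single bond. N4-N6 stays in the product as a bridge and rises to a double bond, and N10-C1 rises to a double bond too.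

How high is the climb? The forecaster reasoned that three ring nitrogens would give the ring a low empty orbital. It thought an alkene with only an alkyl branch would be a weak partner. The methyl group on C8 was expected to work against a low barrier. The forecaster concluded that neither partner was activated.

And the energy of the whole step? The forecaster reasoned that trading two pi bonds for two sigma bonds would pay. It thought the loss of the aromatic ring and the bridged azo product would take some of that back. The forecaster concluded that the net change would be downhill.

Now we turn to the energies: barriers are counted from the separated molecules; unless something else is named they are given in electronic energy, in the gas phase, at ωB97M-V/def2-TZVP//B3LYP-D3(BJ)/def2-SVP.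

For the saddle point, the calculation finds a barrier in electronic energy above the separated molecules at ωB97M-V/def2-TZVP//B3LYP-D3(BJ)/def2-SVP in the gas phase that comes to 19.5 kcal/mol.

The blind forecast of 27.0 kcal/mol for the barrier in electronic energy above the separated molecules at ωB97M-V/def2-TZVP//B3LYP-D3(BJ)/def2-SVP in the gas phase was 7.5 kcal/mol too high.

Let us keep the structures fixed and change the method. On the geometries optimised at B3LYP-D3(BJ)/def2-SVP, the saddle point's and those of the minima on both sides, the barrier in electronic energy above the separated molecules in the gas phase comes to 16.3 kcal/mol at B3LYP-D3(BJ)/def2-SVP, 12.7 kcal/mol at PBE0-D3(BJ)/def2-SVP, 15.4 kcal/mol at PBE0-D3(BJ)/def2-TZVP and 19.5 kcal/mol at ωB97M-V/def2-TZVP.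

We take each shift in turn. Going from B3LYP-D3(BJ)/def2-SVP to PBE0-D3(BJ)/def2-SVP//B3LYP-D3(BJ)/def2-SVP, in electronic energy in the gas phase, lowers the barrier, counted from the separated molecules, by 3.6 kcal/mol. Next, going from B3LYP-D3(BJ)/def2-SVP to PBE0-D3(BJ)/def2-TZVP//B3LYP-D3(BJ)/def2-SVP, in electronic energy in the gas phase, moves the barrier, counted from the separated molecules, by 0.9 kcal/mol, which counts as about the same.

Now we follow the step to its end. The path closes with a reaction energy in electronic energy between the minima at the two ends of the path at ωB97M-V/def2-TZVP//B3LYP-D3(BJ)/def2-SVP in the gas phase that comes to -14.8 kcal/mol. The geometry's own level gives a reaction energy in electronic energy between the minima at the two ends of the path at B3LYP-D3(BJ)/def2-SVP in the gas phase that comes to -9.2 kcal/mol. The separated molecules give a reaction energy in electronic energy between the separate, relaxed molecules of the two sides at ωB97M-V/def2-TZVP//B3LYP-D3(BJ)/def2-SVP in the gas phase that comes to -18.7 kcal/mol.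

The blind forecast of -18.0 kcal/mol for the reaction energy in electronic energy between the separate, relaxed molecules of the two sides at ωB97M-V/def2-TZVP//B3LYP-D3(BJ)/def2-SVP in the gas phase was 0.7 kcal/mol too high, which counts as a hit.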